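The step as drawn is `C[C:9]1=[CH:5][C@@:8]2(CO)[N:10]=[N:1][C@@H:7]1[N:11]=[N:6]2>>C[c:9]1[cH:7][n:1][n:10][c:8](CO)[cH:5]1.[N:11]#[N:6]`. C8 is a bridgehead and carries the hydroxymethyl group. C7 is the other bridgehead and carries one hydrogen. C9 sits next to C7 and carries the methyl group. C5 sits next to C8 and carries a hydrogen. Three bridges span C8 and C7: N10 and N1 in one, N6 and N11 in another, C5 and C9 in the third. I commit to the bonds that go: C8-N6 breaks, and N11-C7 breaks. N6 and N11 leave as `N#N`. What stays is `Cc1cnnc(CO)c1`, a six-membered ring.

The step drawn here, read from left to right, is a retro-Diels-Alder loss of dinitrogen from the bicyclic adduct of an azine and an alkyne.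

What would I have said from the drawing alone? The forecaster reasoned that the reactant was built to fall apart. It reasoned that the ring left behind would become aromatic and that dinitrogen would be a very stable fragment to lose. The forecaster expected the barrier to be set by the cost of stretching two carbon-nitrogen bonds. The methyl and hydroxymethyl groups should be spectators. The new aromatic ring and the nitrogen triple bond should repay more than the two lost carbon-nitrogen single bonds would cost, so the reaction should run strongly downhill.

Now I need a height for the climb. What follows is electronic energy at ωB97M-V/def2-TZVP on geometries from B3LYP-D3(BJ)/def2-SVP in the gas phase, with each barrier counted from the reactant at its lowest located minimum, wherever nothing else is named. The calculation puts the saddle point at a barrier that comes to 2.3 kcal/mol above the reactant at its lowest located minimum, in electronic energy at ωB97M-V/def2-TZVP//B3LYP-D3(BJ)/def2-SVP in the gas phase. The blind forecast of 12.0 kcal/mol for the barrier in electronic energy above the reactant at its lowest located minimum at ωB97M-V/def2-TZVP//B3LYP-D3(BJ)/def2-SVP in the gas phase came out 9.7 kcal/mol too high.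

I go through the kinds of energy one at a time. Zero-point energy comes next, and the step carries a barrier that comes to 1.5 kcal/mol above the reactant at its lowest located minimum, in electronic energy with zero-point energy at ωB97M-V/def2-TZVP//B3LYP-D3(BJ)/def2-SVP in the gas phase. Enthalpy is my next stop, where I find a barrier that comes to 1.4 kcal/mol above the reactant at its lowest located minimum, in enthalpy at ωB97M-V/def2-TZVP//B3LYP-D3(BJ)/def2-SVP in the gas phase.

The free energy of activation is the difference in free energy between the saddle point and the reactant, the quantity that sets the rate of the step. The harmonic treatment yields a barrier that comes to 1.5 kcal/mol above the reactant at its lowest located minimum, in free energy (harmonic, 1 atm) at ωB97M-V/def2-TZVP//B3LYP-D3(BJ)/def2-SVP in the gas phase. Treating the low modes apart yields a barrier that comes to 1.4 kcal/mol above the reactant at its lowest located minimum, in free energy (low modes after Grimme, 1 atm) at ωB97M-V/def2-TZVP//B3LYP-D3(BJ)/def2-SVP in the gas phase.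

The standard state is my last switch. The harmonic treatment there has a barrier that comes to 1.5 kcal/mol above the reactant at its lowest located minimum, in free energy (harmonic, 1 M) at ωB97M-V/def2-TZVP//B3LYP-D3(BJ)/def2-SVP in the gas phase. The low-mode treatment there has a barrier that comes to 1.4 kcal/mol above the reactant at its lowest located minimum, in free energy (low modes after Grimme, 1 M) at ωB97M-V/def2-TZVP//B3LYP-D3(BJ)/def2-SVP in the gas phase. Going from electronic energy to free energy (harmonic, 1 M) at B3LYP-D3(BJ)/def2-SVP in the gas phase moves the barrier, counted from the reactant at its lowest located minimum, by 0.8 kcal/mol: the two values count as about the same.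

Where does the count start? So far I have counted from the reactant at its lowest located minimum. The end of the path offers a starting point of its own, and from there I read a barrier that comes to 2.3 kcal/mol above the minimum at the reactant end of the path, in electronic energy at ωB97M-V/def2-TZVP//B3LYP-D3(BJ)/def2-SVP in the gas phase.

Now I follow the step to its end. The path closes on a -62.9 kcal/mol reaction energy between the minima at the two ends of the path, in electronic energy at ωB97M-V/def2-TZVP//B3LYP-D3(BJ)/def2-SVP in the gas phase. I note a -62.3 kcal/mol reaction energy between the minima at the two ends of the path, in electronic energy at B3LYP-D3(BJ)/def2-SVP in the gas phase. I also take a -60.3 kcal/mol reaction energy between the separate, relaxed molecules of the two sides, in electronic energy at ωB97M-V/def2-TZVP//B3LYP-D3(BJ)/def2-SVP in the gas phase. As for the reaction energy, the blind forecast of -62.0 kcal/mol for the reaction energy in electronic energy between the separate, relaxed molecules of the two sides at ωB97M-V/def2-TZVP//B3LYP-D3(BJ)/def2-SVP in the gas phase came out 1.7 kcal/mol too low, which counts as a hit.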